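Which groups sit on or next to the reacting atoms? The drawn step holds the answer: `CO[c:2]1[cH:5][cH:9]oc(=O)[cH:8]1.C[C:7]#[C:1]Br>>CO[C:2]1=[CH:5][C@@H:9]2OC(=O)[C@H:8]1[C:1](Br)=[C:7]2C`. As drawn, from left to right, this step is a Diels-Alder reaction of a 2-pyrone with an alkyne.

What does the pyrone bring to the step? Its ring has six members: five carbons and one oxygen. C8 carries one hydrogen and is bonded to C2 and to the carbonyl carbon of the ring. That carbonyl carbon is bonded in turn to the ring oxygen. C9 carries one hydrogen as well and is bonded to the ring oxygen and to C5. C5 bears a hydrogen and links C9 to C2, and C2 bears the methoxy group. The two reacting ends of this ring, C8 and C9, therefore each have a neighbour in the chain from the carbonyl group through the ring oxygen.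

What does the alkyne bring? It has two carbons joined by a triple bond, and neither bears a hydrogen. C1 bears the bromine and C7 bears a methyl group.

Which end meets which? The bromine-bearing C1 meets C8, and the methyl-bearing C7 meets C9.

Which bonds change? Two bonds form, C8-C1 and C9-C7. C2-C5 rises to a double bond. C8-C2 and C5-C9 each drop to a single bond, and C1-C7 drops to a double bond.

What is new in the product? A six-membered ring of carbon atoms has closed, and the ring oxygen and carbonyl carbon now span it as a bridge between C8 and C9. Bromine and methyl stand on its new double bond.

Counted from the separated molecules: electronic energies, gas phase, geometries from B3LYP-D3(BJ)/def2-SVP throughout. This step's barrier reads 29.8 kcal/mol at M06-2X/def2-TZVP and 28.7 kcal/mol at ωB97M-V/def2-TZVP, a move by -1.1 kcal/mol. For that change the class's median is -0.5 kcal/mol over 163 steps computed alike; eight of ten lie between -1.0 kcal/mol and -0.1 kcal/mol; this step lies under the lower end of that span. Between M06-2X/def2-TZVP and ωB97M-V/def2-TZVP the class's median move is small, -0.5 kcal/mol: on a next step of this class computed alike it is the allowance that counts: 0.5 kcal/mol around the barrier at M06-2X/def2-TZVP with the median added, as in eight of ten or more of these steps. This step's own sum, 29.3 kcal/mol, misses its barrier at ωB97M-V/def2-TZVP by 0.6 kcal/mol: more than the allowance; with nothing added the two barriers lie 1.1 kcal/mol apart; this step is itself among the 163 steps counted.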